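`C[S:1](C)=O.Fc1cc(F)cc([C:6](=[O:2])[O:7][OH:4])c1`

What barrier does this step have at two levels of theory, does the step go with its class, and what allowance does a next step of that class need? Two methyl groups and one oxygen sit on the sulfur S1, while the carbon C6 carries the doubly bound oxygen O2, the peroxy oxygen O7 and a benzene ring with two fluorine atoms, each meta to C6: `C[S:1](C)=O.Fc1cc(F)cc([C:6](=[O:2])[O:7][OH:4])c1>>C[S:1](C)(=O)=[O:4].Fc1cc(F)cc([C:6]([OH:2])=[O:7])c1`. As drawn, from left to right, this step is an oxidation of a sulfoxide to a sulfone by a peracid. The barrier is computed for the neutral sulfoxide and the neutral peracid in the gas phase, so it gives no rate, and this step alone does not show how a sulfoxide compares with its sulfide.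

In the sulfoxide S1 has three substituents, and the step gives it a fourth. The peroxy chain of the peracid runs from C6 through O7 and O4 to H4, so O4 is its outer oxygen and H4 stands at its end. Between the two molecules, S1-O4 forms and O4-O7 breaks, which carries O4 from the peracid over to the sulfur. O4 also parts with its hydrogen: O4-H4 breaks and H4-O2 forms, which places H4 on the oxygen that was doubly bound to C6. At the carbon, C6-O2 drops to a single bond and O7-C6 rises to a double bond. The sulfone has O4 as a new doubly bound oxygen on S1, and the new carboxylic acid has O7 as its carbonyl oxygen and O2 as its hydroxyl oxygen.

On geometries from B3LYP-D3(BJ)/def2-SVP throughout: electronic energies in the gas phase, with barriers from the separated molecules. From M06-2X/def2-TZVP to ωB97M-V/def2-TZVP this step's barrier goes from 18.4 kcal/mol to 15.3 kcal/mol: by -3.1 kcal/mol. Eight of ten of the 44 steps of its class computed alike show a move between -3.8 kcal/mol and -3.1 kcal/mol, with a median of -3.4 kcal/mol: this step lies at the upper edge of that span. For a next step computed alike expect the barrier at ωB97M-V/def2-TZVP within 0.4 kcal/mol of its barrier at M06-2X/def2-TZVP plus the class's median: of the steps counted, eight of ten or more bear that out. With nothing added this step's barriers at M06-2X/def2-TZVP and at ωB97M-V/def2-TZVP lie 3.1 kcal/mol apart; once the median is added the distance is 0.3 kcal/mol (the sum: 15.0 kcal/mol): within the allowance. The 44 steps counted include this step.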